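What sits on the reacting atoms? In `O=[C:4]=[CH:1]C(F)(F)F`, C1 bears a trifluoromethyl group and one hydrogen and is doubly bonded to C4, which carries an oxygen. In `CC(C)[C:3](C)=[C:2]=O`, C3 bears a methyl group and an isopropyl group and is doubly bonded to C2, which carries the second oxygen.

What do these two molecules give? The product drawn is `CC(C)[C@:3]1(C)[C:4](=O)[C@@H:1](C(F)(F)F)[C:2]1=O`.

As drawn, from left to right, this step is a [2+2] cycloaddition of two ketenes to a cyclobutane-1,3-dione.

Which bonds change? Two bonds form: C1-C2 and C4-C3. Each new bond joins a carbon with substituents in one ketene to the oxygen-bearing carbon of its partner. C1-C4 drops to a single bond, and C3-C2 drops to a single bond.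

What do the reacting atoms carry in the product? C3 has four carbon neighbours: its methyl carbon, the central carbon of its isopropyl group, C2 and C4. C1 has three carbon neighbours and its hydrogen. Both C1 and C3 are drawn with a defined configuration.

The level is B3LYP-D3(BJ)/def2-SVP throughout, and the kind of energy is electronic; the structures are the gas-phase ones throughout, and a solvent model is laid on them in single-point calculations; as its zero a barrier has the separated molecules.

In the gas phase this step's barrier is 23.5 kcal/mol; in a conductor-like polarizable continuum model of toluene it is 21.5 kcal/mol: a change of -2.0 kcal/mol.

Across the 51 steps counted in this class, the same change of medium shifts the barrier by -2.5 kcal/mol in the median, and by -3.5 kcal/mol to -1.7 kcal/mol in eight of ten; this step, itself counted, lies within that span.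

As for a further step of this class, to get the barrier in the conductor-like model of toluene, take 2.5 kcal/mol off the one in the gas phase, plus or minus 1.0 kcal/mol, the span's greatest distance from the median; the margin takes up the spread of the shift: how near a continuum model comes to a real solvent is another matter.

Worked through for this step, 23.5 kcal/mol less 2.5 kcal/mol equals 21.0 kcal/mol; the calculation in the conductor-like model of toluene gives 21.5 kcal/mol; the two lie 0.5 kcal/mol apart, inside the margin; without the 2.5 kcal/mol of the rule the gap is 2.0 kcal/mol.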